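A: The forecaster saw the structures and the bonds that change, and it saw no number from the calculation. The step as drawn is `[C@H]1(C)OC(c2c(c(c(O)cc2C1)/[CH:6]=[N:1]/c1ccc(F)cc1)O)=O.[N:11]1([C@@H](CCC1)[C:3]([OH:8])=O)/[CH:4]=[CH:10]/C>>c1(c(cc2C[C@H](OC(c2c1O)=O)C)O)[C@H:6]([NH:1]c1ccc(cc1)F)[C@@H:10](/[CH:4]=[N+:11]1\CCC[C@H]1[C:3]([O-:8])=O)C`. The change drawn is an addition of a proline enamine to an imine.

B: What can be read straight off that?

A: The substrate carries the imine carbon C6 and the imine nitrogen N1. The propanal proline enamine carries C10, C4, N11 and the acid group with O8 and H8. C6-C10 forms, N1-H8 forms and H8-O8 breaks. In the product N11 bears the formal positive charge and O8 the formal negative charge.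

B: What did the forecaster make of H8?

A: It reasoned that the acid would deliver H8 to N1 during the attack of C10 on C6. The forecaster reasoned that N1 would gain negative charge in that attack. It concluded that N1 would then be a much stronger base than the carboxylate oxygen. The fluorophenyl group was thought to reduce that basicity only slightly.

B: Where would that leave H8?

A: The forecaster pictured H8 in flight and roughly shared between O8 and N1. It expected H8 to sit slightly past the midpoint towards N1.

B: And the height of the barrier?

A: The forecaster reasoned that a contact from the acid to the imine would hold the two partners together beforehand. It thought this contact would keep the electronic part of the barrier in check. Tightening into an ordered cyclic transition state should cost some extra entropy. Losing the conjugation between the imine and its ring should add a further cost.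

B: What kind of calculation answers all this?

A: Both geometries and energies were taken from the neural network potential OrbMol v2. Barriers start from the complex of the two partners, in gas-phase free energy (298 K, 1 atm, Grimme's treatment of low modes).

B: How high is the step?

A: The calculation arrives at a 20.0 kcal/mol barrier. The blind forecast of 14.0 kcal/mol for the barrier lay 6.0 kcal/mol too low. The two sides of the step carry a reaction energy of 6.8 kcal/mol from one end of the path to the other. The barrier counts from a single conformer and arrangement of the partners, and a lower one is not ruled out.

B: Now the new carbon-carbon bond.

A: The Wiberg bond orders were taken from GFN2-xTB. The optimised saddle point has a C6-C10 length of 2.21 Å in the transition state and a bond order of 0.32 for C6-C10. The product has a C6-C10 distance of 1.58 Å at the product end.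

B: What about the bonds whose order changes?

A: The transition state carries a bond order of 1.39 for C4-C10 at the transition state and a bond order of 1.40 for N11-C4. Beside those stand a bond order of 1.33 for C6-N1 and a bond order of 1.45 for O8-C3.

B: Then the proton, on the nitrogen side.

A: The computed saddle point has N1-H8 measuring 1.03 Å in the transition structure. The forecast of 1.22 Å for N1-H8 lay 0.19 Å too long. Its bond there carries a bond order of 0.85 for N1-H8, and the product has N1-H8 measuring 1.02 Å at the product end.

B: And on the oxygen side?

A: The transition state carries a bond order of 0.04 for H8-O8 at the saddle point. The reactant has H8-O8 measuring 0.98 Å at the reactant end, and the transition state has H8-O8 measuring 1.89 Å at the saddle point. The guess of 1.27 Å for H8-O8 proved 0.62 Å too short. The potential stands in for ωB97M-V/def2-TZVPD. A shift fitted to DFT on related steps lowered the energy of the saddle point by three tenths of a kcal/mol.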